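Notes for later, starting from the groups at the reacting atoms in `C[C:1]#[CH:5].Clc1cccc([S:7][OH:8])c1>>C/[CH:1]=[CH:5]/[S@:7](c1cccc(Cl)c1)=[O:8]`. The alkyne is propyne, `[CH:5]#[C:1]C`: C1, the inner carbon of the triple bond, bears the methyl group, and C5 is the terminal carbon with its one hydrogen. The other molecule is a sulfenic acid, `[OH:8][S:7]c1cccc(Cl)c1`: S7 bears a benzene ring with a chlorine meta to the sulfur, and it also bears O8, which bears H8.

As drawn, from left to right, this step is a syn addition of a sulfenic acid to an alkyne over five centres, giving the vinyl sulfoxide.

Start with the hydrogen: O8-H8 breaks and C1-H8 forms. At the other alkyne carbon, C5-S7 forms. In the same step C1-C5, drawn triple in propyne, becomes a drawn double bond. New in the product, `C/[CH:1]=[CH:5]/[S@@:7](=[O:8])c1cccc(Cl)c1`, are the former H8 on C1, S7 on C5, and a sulfur that bears a doubly bonded O8 with no hydrogen on it. As drawn, H8 and S7 stand cis across C1-C5.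

Both barriers count from the separated molecules, at B3LYP-D3(BJ)/def2-SVP in the gas phase, with geometries and harmonic frequencies of that level; in this class two molecules meet at the saddle point. Vibrations keep half a quantum each even at absolute zero: the zero-point energy; its change on the way to the saddle point goes into the barrier. This step's correction, -1.4 kcal/mol, is the barrier with zero-point energy, 10.2 kcal/mol, less the electronic barrier, 11.6 kcal/mol. The corrections of 338 counted steps of the class have a median of -1.3 kcal/mol; four fifths lie from -1.6 kcal/mol to -0.7 kcal/mol; the step told here lies inside that range. The electronic barrier of a further step, lowered by 1.3 kcal/mol, estimates the barrier with zero-point energy; the margin, 0.6 kcal/mol, was enough for at least four in five counted steps. For this step the median correction gives 10.3 kcal/mol, the computed barrier 10.2 kcal/mol: a gap of 0.1 kcal/mol, inside the margin.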